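How high is the barrier of the step `C=C/[CH:3]=[CH:1]\[CH:8]=[CH:9]/[CH2:6]C(F)(F)F>>C=C[CH2:3]/[CH:1]=[CH:8]\[CH:9]=[CH:6]\C(F)(F)F`, and on what does the quoted number depend?

C6 is a saturated carbon that carries H6 and the trifluoromethyl group. C3 is the far end of the chain C6-C9-C8-C1-C3, and a terminal vinyl group sits on it. As drawn, C3 is doubly bonded to C1, and C8 is doubly bonded to C9.

As drawn, from left to right, this step is a [1,5]-sigmatropic hydrogen shift.

The H6-C3 bond forms and the H6-C6 bond breaks. C6-C9 rises to a double bond, and so does C8-C1. C9-C8 drops to a single bond, and so does C1-C3. The trifluoromethyl group ends up on a double bond, and the terminal vinyl group stays on C3.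

From these structures the forecaster expected a barrier a bit above that of the unsubstituted shift. The forecaster reasoned that the trifluoromethyl group would draw electron density from the delocalized frame of the transition state, at a small net cost. It reasoned that the vinyl group would lose its conjugation in the transition state and add a little more. For the energy of the step, the forecaster thought that the loss of triene conjugation would weigh heaviest. The forecaster judged that a trifluoromethyl group on an alkene carbon would be an unfavourable arrangement. The step should therefore be uphill.

Unless something else is named, an energy here is an electronic energy at ωB97M-V/def2-TZVP on geometries from B3LYP-D3(BJ)/def2-SVP in the gas phase, and a barrier is counted from the reactant at its lowest located minimum.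

The calculation gives a barrier of 42.6 kcal/mol in electronic energy above the reactant at its lowest located minimum at ωB97M-V/def2-TZVP//B3LYP-D3(BJ)/def2-SVP in the gas phase. The blind forecast of 37.0 kcal/mol for the barrier in electronic energy above the reactant at its lowest located minimum at ωB97M-V/def2-TZVP//B3LYP-D3(BJ)/def2-SVP in the gas phase came out 5.6 kcal/mol too low.

The path also has a starting point of its own, the minimum at its reactant end. The same saddle point then carries a barrier of 37.9 kcal/mol in electronic energy above the minimum at the reactant end of the path at ωB97M-V/def2-TZVP//B3LYP-D3(BJ)/def2-SVP in the gas phase.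

The next variable is the level of theory, with the structures left untouched. Keeping the structures of the saddle point and of the minima on both sides as B3LYP-D3(BJ)/def2-SVP gave them, the barrier in electronic energy above the reactant at its lowest located minimum in the gas phase is 40.3 kcal/mol at B3LYP-D3(BJ)/def2-SVP, 42.0 kcal/mol at B3LYP-D3(BJ)/def2-TZVP, 38.3 kcal/mol at PBE0-D3(BJ)/def2-SVP and 42.6 kcal/mol at ωB97M-V/def2-TZVP. Two of these values can also be put as shifts. Set against B3LYP-D3(BJ)/def2-SVP, B3LYP-D3(BJ)/def2-TZVP//B3LYP-D3(BJ)/def2-SVP raises the barrier, counted from the reactant at its lowest located minimum, by 1.6 kcal/mol, both in electronic energy in the gas phase. Set against B3LYP-D3(BJ)/def2-SVP, PBE0-D3(BJ)/def2-SVP//B3LYP-D3(BJ)/def2-SVP lowers the barrier, counted from the reactant at its lowest located minimum, by 2.0 kcal/mol, both in electronic energy in the gas phase.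

The step leads to `C=C[CH2:3]/[CH:1]=[CH:8]\[CH:9]=[CH:6]\C(F)(F)F`, where the former H6 sits on C3. The calculation finds a reaction energy of 5.5 kcal/mol in electronic energy between the separate, relaxed molecules of the two sides at ωB97M-V/def2-TZVP//B3LYP-D3(BJ)/def2-SVP in the gas phase. The blind forecast of 3.0 kcal/mol for the reaction energy in electronic energy between the separate, relaxed molecules of the two sides at ωB97M-V/def2-TZVP//B3LYP-D3(BJ)/def2-SVP in the gas phase came out 2.5 kcal/mol too low. The path itself carries a reaction energy of 1.6 kcal/mol in electronic energy between the minima at the two ends of the path at ωB97M-V/def2-TZVP//B3LYP-D3(BJ)/def2-SVP in the gas phase. Beside it stands a reaction energy of 3.2 kcal/mol in electronic energy between the minima at the two ends of the path at B3LYP-D3(BJ)/def2-SVP in the gas phase.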